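`CC[CH:9](CC)[C:2](=O)[N:8]=[N+:7]=[N-:6]`

Which of the bonds C9-N8, C9-C2 and N8-N7 are made and which are broken in `CC[CH:9](CC)[C:2](=O)[N:8]=[N+:7]=[N-:6]>>CC[CH:9](CC)[N:8]=[C:2]=O.[N:7]#[N:6]`, and what are the molecules on its two sides? As drawn, from left to right, this step is a Curtius rearrangement. C9-N8 is the bond that forms, while C9-C2 and N8-N7 are the two that break. On the left stands one molecule, the acyl azide `CC[CH:9](CC)[C:2](=O)[N:8]=[N+:7]=[N-:6]`. Its carbonyl carbon C2 carries a doubly bonded oxygen and is joined by single bonds to C9 and to N8. C9 bears one hydrogen and two ethyl groups. The azide chain is the sequence N8, N7, N6, drawn with two double bonds, a formal positive charge on N7 and a formal negative charge on N6. On the right stand two molecules. In the isocyanate `CC[CH:9](CC)[N:8]=[C:2]=O`, C9 is joined by a single bond to N8, and C2-N8 rises to a double bond. N8 has two neighbours, C9 and C2, and carries no formal charge. C2 stands between N8 and the oxygen, with a double bond to each. The other product is molecular nitrogen `[N:7]#[N:6]`, made of N7 and N6, with N7-N6 drawn as a triple bond and no formal charge on either atom.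

The geometries come from B3LYP-D3(BJ)/def2-SVP and stay the same at both levels; by reaction energy is meant the difference between the separate, relaxed molecules of the two sides; the comparison is of electronic energies in the gas phase. For this step the calculation gives a reaction energy of -48.7 kcal/mol at B3LYP/def2-SVP and of -45.4 kcal/mol at B3LYP-D3(BJ)/def2-SVP: the reaction energy shifts by +3.3 kcal/mol. For this class (224 counted steps), the shift has a median of +3.2 kcal/mol, eight of ten from +2.4 kcal/mol to +3.8 kcal/mol; this step is among those counted and lies inside that span. For a further step of this class, the class's rule gives that step's reaction energy at B3LYP-D3(BJ)/def2-SVP as the one at B3LYP/def2-SVP plus 3.2 kcal/mol, give or take 0.8 kcal/mol, as far as that span reaches from the median; such a margin covers the move from one level to the other and says nothing of the error left at the second. On this step: -48.7 kcal/mol plus 3.2 kcal/mol gives -45.5 kcal/mol, where B3LYP-D3(BJ)/def2-SVP gives -45.4 kcal/mol, 0.1 kcal/mol away, inside the margin. This step's reaction energy is better taken from ωB97M-V/def2-TZVP, which on the same geometries gives -54.0 kcal/mol.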